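I start with what is drawn. `O=C(OCc1ccccc1)[CH:6]=[CH2:7]` is the alkene. C6 carries the ester group and one hydrogen, and C7 is a methylene end with two hydrogens. The ester group is a benzyl ester, with its carbonyl carbon bonded straight to C6. Only hydrogen sits on C7.

The other partner is `[N-:2]=[N+:1]=[O:8]`. It is a chain of three atoms with no hydrogen and no substituent. N2 stands at one end with the negative formal charge, N1 stands in the middle with the positive formal charge, and O8 stands at the other end.

What must happen? Each end of the chain has to bond to one alkene carbon. Two bonds form, and the product is a ring of five atoms: C6, C7, O8, N1 and N2. C6-C7 drops to a single bond. O8-N1 drops to a single bond as well. In both possible products N1 sits between N2 and O8, with the double bond drawn between N1 and N2.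

Those things hold on both routes. The fork lies in the ends of the chain, which can meet the alkene in two ways. One pairing sends N2 to C6 and O8 to C7. This is the substituted carbon at nitrogen path: `[N-:2]=[N+:1]=[O:8].O=C(OCc1ccccc1)[CH:6]=[CH2:7]>>O=C(OCc1ccccc1)[C@H:6]1[N:2]=[N:1][O:8][CH2:7]1`. It ends in `O=C(OCc1ccccc1)[C@@H:6]1[CH2:7][O:8][N:1]=[N:2]1`, where the ester-bearing carbon C6 is bonded to N2 and to C7. The other pairing sends O8 to C6 and N2 to C7. This is the substituted carbon at oxygen path: `[N-:2]=[N+:1]=[O:8].O=C(OCc1ccccc1)[CH:6]=[CH2:7]>>O=C(OCc1ccccc1)[C@@H:6]1[O:8][N:1]=[N:2][CH2:7]1`. It ends in `O=C(OCc1ccccc1)[C@H:6]1[CH2:7][N:2]=[N:1][O:8]1`, where C6 is bonded to O8 and to C7.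

Which pairing should the structures pick? The forecaster reasoned that N2 would be the nucleophilic end of the chain and O8 the electrophilic end, which is probably mistaken: in nitrous oxide the oxygen is usually the nucleophilic end and the terminal nitrogen the electrophilic one. It reasoned that the ester group would make C7 the electrophilic carbon of the alkene. The forecaster thought that the filled orbital of the chain would control the encounter with the empty orbital of the alkene. It expected the nitrogen-carbon bond to form ahead of the oxygen-carbon bond. The forecaster argued that N2 on C7 would put the developing negative charge next to the ester group. It judged that the ester group would stay away from the forming nitrogen bond on that route. The forecaster expected that the substituted carbon at oxygen path would have the lower barrier.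

Energies are given in electronic energy at ωB97M-V/def2-TZVP//B3LYP-D3(BJ)/def2-SVP in the gas phase, unless something else is named, and a barrier is counted from the separated molecules. On the two barriers, the blind forecast that the substituted carbon at oxygen path would have the lower barrier does not hold: the barrier in electronic energy above the separated molecules at ωB97M-V/def2-TZVP//B3LYP-D3(BJ)/def2-SVP in the gas phase on the substituted carbon at oxygen path, 28.4 kcal/mol, and that on the substituted carbon at nitrogen path, 27.7 kcal/mol, are about the same.

I have the two heights. Now I go to the structures behind them. By bond order is meant the Wiberg bond order in the IAO basis, by charge the IAO charge, at B3LYP-D3(BJ)/def2-SVP. Each transition state holds the reacting atoms in a ring of five atoms, and in each the ester carbonyl group is s-cis to the reacting C6-C7 double bond. The transition state is central in both paths.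

I take the substituted carbon at nitrogen path. Its new bonds are N2-C6 and O8-C7. O8-C7 has made 43% of its change in bond order at the transition state of the substituted carbon at nitrogen path, and N2-C6 has made 43% of its change in bond order. The alkene carbons there carry a charge of -0.19 e on C6 and a charge of -0.18 e on C7.

Now the substituted carbon at oxygen path. Its new bonds are O8-C6 and N2-C7. O8-C6 has made 34% of its change in bond order at the transition state of the substituted carbon at oxygen path, and N2-C7 has made 50% of its change in bond order. The alkene carbons there carry a charge of -0.13 e on C6 and a charge of -0.24 e on C7.

What of the ends of the chain? The two paths are about the same in the charge on O8 and the charge on N2, all at the transition state.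

Now I set the two barriers against each other. The barrier in electronic energy above the separated molecules at ωB97M-V/def2-TZVP//B3LYP-D3(BJ)/def2-SVP in the gas phase of the substituted carbon at nitrogen path and that of the substituted carbon at oxygen path lie 0.7 kcal/mol apart, which counts as about the same. The substituted carbon at nitrogen path and the substituted carbon at oxygen path lie too close to name a winner.

Then I look past the saddle points to the two ring products. The reaction energy in electronic energy between the separate, relaxed molecules of the two sides at ωB97M-V/def2-TZVP//B3LYP-D3(BJ)/def2-SVP in the gas phase on the substituted carbon at oxygen path, -8.4 kcal/mol, and that on the substituted carbon at nitrogen path, -7.7 kcal/mol, are about the same.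

One last pair of barriers stands beside these: the barrier in electronic energy above the separated molecules at B3LYP-D3(BJ)/def2-SVP in the gas phase on the substituted carbon at oxygen path, 23.1 kcal/mol, and that on the substituted carbon at nitrogen path, 23.1 kcal/mol, are about the same.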